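In `CN1[CH2:9][C:1](OC(F)(F)F)=[C:5](C)[CH2:8]1>>Cn1[cH:9][c:1](OC(F)(F)F)[c:5](C)[cH:8]1.[H][H]`, the reacting carbons C9 and C8 are both ring methylene groups bonded to the ring nitrogen, which carries a methyl group, and one hydrogen on each will be named after its carbon: H9 on C9 and H8 on C8. As drawn, from left to right, this step is a loss of dihydrogen from a five-membered ring (a 1,4-elimination across the ring). The reactant `C[C:5]1=[C:1](OC(F)(F)F)[CH2:9]N(C)[CH2:8]1` is a dihydropyrrole, with a ring of one nitrogen and four carbons. C1 and C5 are its two alkene carbons, joined by the one double bond of the ring. C1 stands next to C9 and carries a trifluoromethoxy group, bound through oxygen; C5 stands next to C8 and carries a methyl group. Two molecules stand on the product side. One is the pyrrole `C[c:5]1[cH:8]n(C)[cH:9][c:1]1OC(F)(F)F`, whose ring is drawn with two carbon-carbon double bonds; the other is dihydrogen, `[H][H]`. The new bond between hydrogens is H9-H8, and the bonds C9-H9 and C8-H8 are gone. In the ring, C9-C1 rises to a double bond and C5-C8 rises to a double bond, while C1-C5 drops to a single bond. All energies are electronic energies in the gas phase; both levels are run on one set of geometries, from B3LYP-D3(BJ)/def2-SVP; reaction energies are differences between the separate, relaxed molecules of the two sides. This step's reaction energy is 5.7 kcal/mol at B3LYP/def2-SVP and 7.4 kcal/mol at B3LYP-D3(BJ)/def2-SVP: a shift of +1.7 kcal/mol. Among the 210 steps counted for this class, the median shift is +1.7 kcal/mol and eight of ten fall between +1.4 kcal/mol and +2.1 kcal/mol; this step, one of those counted, lies inside that span. Given a further step of the class, add 1.7 kcal/mol to its reaction energy at B3LYP/def2-SVP to estimate the one at B3LYP-D3(BJ)/def2-SVP, give or take 0.4 kcal/mol, that span's farthest reach from its median; the margin is on the shift between the two levels alone, not on how accurate either level is. On this step 5.7 kcal/mol plus 1.7 kcal/mol gives 7.4 kcal/mol, which is the value computed at B3LYP-D3(BJ)/def2-SVP to the tenth.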